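In `COc1ccc([C:8]#[N+:5][CH2-:7])cc1.[CH:4]#[CH:2]>>COc1ccc([C:8]2=[N:5][CH2:7][CH:2]=[CH:4]2)cc1`, two bonds have to be made, C8-C4 and C7-C2, and no bond is drawn as breaking outright. The step drawn here, read from left to right, is a 1,3-dipolar cycloaddition of a nitrile ylide to an alkyne. Read atom by atom, the reacting chain of `[CH2-:7][N+:5]#[C:8]c1ccc(OC)cc1` runs C8, N5, C7: a carbon that bears the aryl ring with its methoxy group, a nitrogen with a formal positive charge, and a methylene end with a formal negative charge. The partner `[CH:4]#[CH:2]` brings C4 and C2, joined by a triple bond, and the same two atoms are drawn with a double bond in `COc1ccc([C:8]2=[N:5][CH2:7][CH:2]=[CH:4]2)cc1`. The formal charges on N5 and C7 are gone from that drawing, C8-N5 drops from a triple to a double bond, and a ring of five atoms closes through C8, N5, C7, C2 and C4.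

The saddle point of this step and the minima on both sides were optimised at B3LYP-D3(BJ)/def2-SVP, and every other level named below is a single point on those structures. Two questions stay open. What does each of the other levels do to the barrier of the geometry's own level? And how high does the barrier then stand at each of them? Unless something else is named, an energy here is an electronic energy at B3LYP-D3(BJ)/def2-SVP in the gas phase and a barrier is counted from the separated molecules.

Begin with the level whose name changes in the basis set alone. In the calculation, going from B3LYP-D3(BJ)/def2-SVP to B3LYP-D3(BJ)/def2-TZVP//B3LYP-D3(BJ)/def2-SVP, in electronic energy in the gas phase, raises the barrier, counted from the separated molecules, by 1.2 kcal/mol. Two of the other levels share a basis set and differ in their functionals. For the first of these, going from B3LYP-D3(BJ)/def2-SVP to M06-2X/6-311+G(d,p)//B3LYP-D3(BJ)/def2-SVP, in electronic energy in the gas phase, raises the barrier, counted from the separated molecules, by 2.4 kcal/mol. For the second, going from B3LYP-D3(BJ)/def2-SVP to ωB97X-D/6-311+G(d,p)//B3LYP-D3(BJ)/def2-SVP, in electronic energy in the gas phase, raises the barrier, counted from the separated molecules, by 2.9 kcal/mol.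

Now the barriers themselves, where M06-2X/6-31G(d) also takes its place. For this saddle point, one set of structures, the saddle point and the minima on both sides as optimised at B3LYP-D3(BJ)/def2-SVP, gives a barrier in electronic energy above the separated molecules in the gas phase of 4.8 kcal/mol at B3LYP-D3(BJ)/def2-SVP, 6.0 kcal/mol at B3LYP-D3(BJ)/def2-TZVP, 7.2 kcal/mol at M06-2X/6-311+G(d,p), 5.8 kcal/mol at M06-2X/6-31G(d) and 7.7 kcal/mol at ωB97X-D/6-311+G(d,p).

The two ends of the step remain. What energy separates the relaxed molecules of the two sides at each level? The calculation arrives at a reaction energy of -94.5 kcal/mol at B3LYP-D3(BJ)/def2-SVP in the gas phase, in electronic energy, between the separate, relaxed molecules of the two sides. The first single point on those minima yields a reaction energy of -89.0 kcal/mol at B3LYP-D3(BJ)/def2-TZVP//B3LYP-D3(BJ)/def2-SVP in the gas phase, in electronic energy, between the separate, relaxed molecules of the two sides. Next comes a reaction energy of -93.9 kcal/mol at M06-2X/6-311+G(d,p)//B3LYP-D3(BJ)/def2-SVP in the gas phase, in electronic energy, between the separate, relaxed molecules of the two sides. The same functional in its other basis set gives a reaction energy of -101.0 kcal/mol at M06-2X/6-31G(d)//B3LYP-D3(BJ)/def2-SVP in the gas phase, in electronic energy, between the separate, relaxed molecules of the two sides. The list closes with a reaction energy of -97.4 kcal/mol at ωB97X-D/6-311+G(d,p)//B3LYP-D3(BJ)/def2-SVP in the gas phase, in electronic energy, between the separate, relaxed molecules of the two sides.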